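I start from the step as drawn: `O=c1o[cH:6][cH:7][cH:1][cH:4]1.CN(C)/[CH:2]=[CH:8]/C#N>>CN(C)[C@@H:2]1[C@@H:6]2OC(=O)[C@@H:4]([CH:1]=[CH:7]2)[C@H:8]1C#N`. The forecaster pictured the ring as a four-carbon unit running from C4 through C1 and C7 to C6. The forecaster pictured the alkene as a two-carbon unit across C2 and C8. The step drawn here, read from left to right, is a Diels-Alder reaction of a 2-pyrone with an alkene. Partner A is `O=c1[cH:4][cH:1][cH:7][cH:6]o1`, which bears C1, C4, C6 and C7, and partner B is `CN(C)/[CH:2]=[CH:8]/C#N`, which bears C2 and C8.

I read the drawing next. Two bonds must form, C4-C8 and C6-C2. C8-C2 drops to a single bond. C1-C7 rises to a double bond. C4-C1 and C7-C6 each drop to a single bond. C2 carries the dimethylamino group. C8 carries the cyano group. C4 is bonded to the ring carbonyl carbon. C6 is bonded to the ring oxygen.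

Now I follow the forecaster's reasoning. The forecaster reasoned that the amino group would push electron density onto C8. That should make C8 the nucleophilic end of the alkene and C2 the electrophilic end. The forecaster mistook C4 for the electron-poor end of the ring and C6 for the electron-rich end, though in this pyrone it is the other way round. On that premise, nucleophilic C8 should reach the supposedly electrophilic C4 first. The forecaster expected C4-C8 to be tight at the transition state. C6-C2 should stay open, and the forecaster reasoned that donation from the nitrogen would let C2 hang back. The forecaster thought the barrier would have to pay for disrupting the delocalised ring. The forecaster thought it would also have to pay for twisting the alkene out of its conjugation. The supposedly good donor-acceptor match should offset those costs only in part. From those costs the forecaster guessed a barrier above the complex of the two partners. The forecaster judged the transition state central because one bond would be partly made and the other only started.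

I leave the guesses now and go to the saddle point. The calculation locates it with a single imaginary frequency of 553i cm-1. The path has a single stage.

Now I measure one new bond. The optimised structure has C4-C8 measuring 2.05 Å at the transition state. The forecast of 2.05 Å for C4-C8 proved exactly right, which counts as a hit. I move to the other new bond. Here the computed geometry gives C6-C2 measuring 2.18 Å. The forecast of 2.65 Å for C6-C2 proved 0.47 Å too long. I follow both to the end of the path. They finish with C4-C8 measuring 1.57 Å at the product end of the path and C6-C2 measuring 1.57 Å.

What about the bond orders at the saddle point? I need one convention for that. The bond orders are of Wiberg's kind, in the IAO basis and the charges are IAO charges, at B3LYP-D3(BJ)/def2-SVP. The two new contacts carry a bond order of 0.50 for C4-C8 at the transition state and a bond order of 0.40 for C6-C2. The old alkene link has a bond order of 1.22 for C8-C2. The ring bonds come in at a bond order of 1.54 for C1-C7, a bond order of 1.25 for C4-C1 and a bond order of 1.32 for C7-C6. I turn these into progress. C4-C8 has made 53% of its change in bond order. C6-C2 has made 43% of its change in bond order. The two forming bonds have made 48% of their change in bond order on average. The balance between the two comes out as a synchronicity of 0.90 at the transition state. The blind forecast that the transition state would be central holds: this is a central transition state.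

Where does the charge go? Partner A has taken up 0.10 e of charge at the transition state, and partner B has given up 0.10 e of charge at the transition state. Which orbital pair faces the narrower gap? The gap from the HOMO of partner A to the LUMO of partner B at B3LYP-D3(BJ)/def2-SVP, 6.3 eV, is larger than the gap from the HOMO of partner B to the LUMO of partner A at B3LYP-D3(BJ)/def2-SVP, 4.0 eV. The orbitals of that pair are the HOMO of partner B at -5.9 eV at B3LYP-D3(BJ)/def2-SVP and the LUMO of partner A at -1.9 eV at B3LYP-D3(BJ)/def2-SVP.

Now I need energies. Here the level is ωB97M-V/def2-TZVP//B3LYP-D3(BJ)/def2-SVP in the gas phase, energies are told in electronic energy and a barrier is measured from the complex of the two partners, save where something else is named. I price the deformation of each partner. The electronic distortion energy of partner B at B3LYP-D3(BJ)/def2-SVP in the gas phase, 19.2 kcal/mol, is smaller than that of partner A, 31.4 kcal/mol. Against that cost stands an electronic interaction energy of -26.3 kcal/mol between the two distorted partners at the transition state at B3LYP-D3(BJ)/def2-SVP in the gas phase. The 31.4 kcal/mol of electronic energy to distort partner A, the 19.2 kcal/mol of electronic energy to distort partner B and the electronic interaction energy of -26.3 kcal/mol between them add up to the barrier of 24.3 kcal/mol in electronic energy above the separated molecules at B3LYP-D3(BJ)/def2-SVP in the gas phase.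

I settle the end point before the climb. The step closes with a reaction energy of -6.1 kcal/mol in electronic energy between the minima at the two ends of the path at ωB97M-V/def2-TZVP//B3LYP-D3(BJ)/def2-SVP in the gas phase. I commit to the last number now. The step has to cross a barrier that comes to 38.2 kcal/mol in electronic energy above the complex of the two partners at ωB97M-V/def2-TZVP//B3LYP-D3(BJ)/def2-SVP in the gas phase. The blind forecast of 22.0 kcal/mol for the barrier in electronic energy above the complex of the two partners at ωB97M-V/def2-TZVP//B3LYP-D3(BJ)/def2-SVP in the gas phase proved 16.2 kcal/mol too low.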